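The question is this: when the diene `CS/[CH:5]=[CH:7]/[CH:9]=[CH2:4]` meets the dienophile `C/[CH:3]=[CH:1]/C=O`, what barrier does each of the four cycloaddition paths show, and how do their transition states differ?

All four paths start from these two molecules and close one ring of six carbons, with the methylthio group on C5, the methyl group on C3 and the formyl group on C1. In each path C9-C7 rises to a double bond, while C7-C5, C4-C9 and C1-C3 drop to single bonds. At each transition state the reacting atoms form a ring of six atoms, and the carbonyl group on C1 is s-cis.

The paths part in two ways. One is which dienophile carbon meets which diene end. The exo meta path, `CS/[CH:5]=[CH:7]/[CH:9]=[CH2:4].C/[CH:3]=[CH:1]/C=O>>CS[C@@H:5]1[CH:7]=[CH:9][CH2:4][C@@H:1](C=O)[C@@H:3]1C`, forms C4-C1 and C5-C3, and the endo meta path forms these two bonds as well. The endo ortho path, `CS/[CH:5]=[CH:7]/[CH:9]=[CH2:4].C/[CH:3]=[CH:1]/C=O>>CS[C@@H:5]1[CH:7]=[CH:9][CH2:4][C@@H:3](C)[C@@H:1]1C=O`, forms C4-C3 and C5-C1, and the exo ortho path forms this pair too. In the ortho products C1, with its formyl group, is bonded to C5 in the ring; in the meta products C3 stands between C1 and C5. The other is the name endo or exo, taken from the formyl group: in endo it points towards the diene's two inner carbons, in exo away from them. The products are `CS[C@@H]1C=CC[C@@H](C=O)[C@@H]1C` for exo meta, `CS[C@@H]1C=CC[C@@H](C)[C@@H]1C=O` for endo ortho, `CS[C@H]1C=CC[C@@H](C)[C@@H]1C=O` for exo ortho and `CS[C@H]1C=CC[C@@H](C=O)[C@@H]1C` for endo meta.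

What is open? How far have the new bonds come at each transition state, what barrier does each path show, and what distinguishes the four transition states?

Bond orders are Wiberg bond orders in the IAO basis and charges are IAO charges, at B3LYP-D3(BJ)/def2-SVP. Unless something else is named, an energy here is an electronic energy at ωB97M-V/def2-TZVP on geometries from B3LYP-D3(BJ)/def2-SVP in the gas phase and a barrier is counted from the separated molecules.

Take the exo meta path. There the two forming bonds have made 39% of their change in bond order on average at the transition state of the exo meta path. This path has an 18.2 kcal/mol barrier in electronic energy above the separated molecules at ωB97M-V/def2-TZVP//B3LYP-D3(BJ)/def2-SVP in the gas phase on the exo meta path.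

Next comes the endo ortho path: the two forming bonds have made 34% of their change in bond order on average at the transition state of the endo ortho path. It shows a 15.7 kcal/mol barrier in electronic energy above the separated molecules at ωB97M-V/def2-TZVP//B3LYP-D3(BJ)/def2-SVP in the gas phase on the endo ortho path.

On the exo ortho path, the two forming bonds have made 34% of their change in bond order on average at the transition state of the exo ortho path. It has a 17.2 kcal/mol barrier in electronic energy above the separated molecules at ωB97M-V/def2-TZVP//B3LYP-D3(BJ)/def2-SVP in the gas phase on the exo ortho path.

The endo meta path remains: the two forming bonds have made 38% of their change in bond order on average at the transition state of the endo meta path. The calculation gives it an 18.6 kcal/mol barrier in electronic energy above the separated molecules at ωB97M-V/def2-TZVP//B3LYP-D3(BJ)/def2-SVP in the gas phase on the endo meta path.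

As for position along the path, the transition state is early in all four paths.

Now the verdict on the ortho pair. Set side by side, the endo ortho path is favoured over the exo ortho path, of the paths computed. In numbers, from the endo ortho path to the exo ortho path the barrier in electronic energy above the separated molecules at ωB97M-V/def2-TZVP//B3LYP-D3(BJ)/def2-SVP in the gas phase goes up by 1.5 kcal/mol, from 15.7 kcal/mol to 17.2 kcal/mol. Over all four, the lowest barrier in electronic energy above the separated molecules at ωB97M-V/def2-TZVP//B3LYP-D3(BJ)/def2-SVP in the gas phase in the series is 15.7 kcal/mol, on the endo ortho path. Turning to the exo meta path, from the endo ortho path to the exo meta path the barrier in electronic energy above the separated molecules at ωB97M-V/def2-TZVP//B3LYP-D3(BJ)/def2-SVP in the gas phase goes up by 2.5 kcal/mol, from 15.7 kcal/mol to 18.2 kcal/mol. For the endo meta path, from the endo ortho path to the endo meta path the barrier in electronic energy above the separated molecules at ωB97M-V/def2-TZVP//B3LYP-D3(BJ)/def2-SVP in the gas phase goes up by 2.9 kcal/mol, from 15.7 kcal/mol to 18.6 kcal/mol. Within the meta pair, the barrier in electronic energy above the separated molecules at ωB97M-V/def2-TZVP//B3LYP-D3(BJ)/def2-SVP in the gas phase on the endo meta path, 18.6 kcal/mol, and that on the exo meta path, 18.2 kcal/mol, are about the same. The series spans a range of 2.9 kcal/mol between the lowest and the highest value of the barrier in electronic energy above the separated molecules at ωB97M-V/def2-TZVP//B3LYP-D3(BJ)/def2-SVP in the gas phase in the series.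

How do the products stand against the starting molecules? In rising order of the reaction energy in electronic energy between the separate, relaxed molecules of the two sides at ωB97M-V/def2-TZVP//B3LYP-D3(BJ)/def2-SVP in the gas phase: the endo meta path, -40.8 kcal/mol, and the endo ortho path, -40.2 kcal/mol, and the exo meta path, -40.0 kcal/mol, and the exo ortho path, -40.0 kcal/mol, about the same.

What distinguishes the transition states themselves? The opening question is how evenly the two new bonds are being made at each one. In rising order of the synchronicity at the transition state: the endo ortho path, 0.50, and the exo ortho path, 0.52, about the same; the endo meta path, 0.86, and the exo meta path, 0.86, about the same.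

On the ortho paths, which has come further, C4-C3 or C5-C1? At the transition state of the endo ortho path, C5-C1 is less advanced than C4-C3, and at the transition state of the exo ortho path, C4-C3 is further along than C5-C1.

What charges do the two dienophile carbons carry at these saddle points? The endo ortho path has a charge of -0.07 e on C3 at the transition state of the endo ortho path and a charge of -0.22 e on C1. The exo meta path has a charge of -0.07 e on C3 at the transition state of the exo meta path and a charge of -0.20 e on C1.

One further look at the ortho pair remains, for the reader to set beside the barriers above. The endo ortho path also has an 8.2 kcal/mol barrier in electronic energy above the separated molecules at B3LYP-D3(BJ)/def2-SVP in the gas phase on the endo ortho path. The exo ortho path also has a 9.1 kcal/mol barrier in electronic energy above the separated molecules at B3LYP-D3(BJ)/def2-SVP in the gas phase on the exo ortho path.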